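In `C[C:1](=O)[O:8][C:7](=O)[C:2](N)=O>>C[C:1](=O)[C:2](N)=O.O=[C:7]=[O:8]`, C1 bears a methyl group and a carbonyl oxygen, C7 bears a carbonyl oxygen, and C2 bears an amino group and a carbonyl oxygen. The class of this step gathers steps that start from one molecule, drawn from two public data sets and recomputed at one level, in each of which, as here, a carbon-carbon bond forms, a carbon-carbon bond breaks, a carbon-oxygen bond breaks and a carbon-oxygen single bond becomes a double bond. Membership goes by the changing bonds and by which of them share an atom, not by what else the molecule bears; the largest member has 10 non-hydrogen atoms. The reactant is a mixed anhydride: O8 bridges the acetyl carbon C1 and the carbon C7, and C7 is bonded directly to C2, the carbon of a primary amide group. The reacting atoms lie in one unbranched chain, C1, O8, C7, C2, and the ends of that chain are the two carbons that become bonded. Between them the new bond C1-C2 forms. C7-C2 breaks, C1-O8 breaks, and C7-O8 rises to a double bond. At the saddle point the reacting atoms form a ring of four atoms. The step yields two molecules. In the keto amide `C[C:1](=O)[C:2](N)=O`, C1 now bears the methyl group, its carbonyl oxygen and C2, and C2 bears C1, the amino group and its carbonyl oxygen. The other product, carbon dioxide `O=[C:7]=[O:8]`, holds C7 with two double bonds to oxygen, one of them to O8. In this class one molecule passes through the saddle point; level, geometries and harmonic frequencies: B3LYP-D3(BJ)/def2-SVP, gas phase; both barriers count from the minimum at the reactant end of the path. A barrier with zero-point energy is the electronic barrier plus the change in the energy that vibrations retain at absolute zero. This step's barrier: 61.4 kcal/mol in electronic energy, 58.9 kcal/mol with zero-point energy; the correction is -2.5 kcal/mol. 101 of this class's steps give a median correction of -3.2 kcal/mol; their middle four fifths span -4.4 kcal/mol to -2.2 kcal/mol; the step told here lies inside that range. For a further step of the class: its electronic barrier less 3.2 kcal/mol, margin 1.2 kcal/mol: enough in at least four of five counted steps. 61.4 kcal/mol less 3.2 kcal/mol leaves 58.2 kcal/mol; computed: 58.9 kcal/mol; the gap, 0.7 kcal/mol, lies inside the margin.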